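Let us start with what is drawn on the board, `CCOC(=O)[C@H:3]([CH:9]=[CH2:1])[O:4][C:8]#[N:7]>>CCOC(=O)/[CH:3]=[CH:9]\[CH2:1][N:7]=[C:8]=[O:4]`. C3 carries three things: the ethyl ester group, the vinyl group made of C9 and C1, and the oxygen O4 of a cyanate whose carbon C8 is triply bonded to N7. Going round from C1 through C9, C3, O4 and C8 to N7, we count six atoms, and that is the ring of the transition state. N7-C1 forms and O4-C3 breaks. C3-C9 rises to a double bond, and C9-C1 drops to a single bond. The product `CCOC(=O)/C=C\CN=C=O` has its alkene next to the ester and ends in an isocyanate.

What would one say from the structures alone? The forecaster reasoned that electrons moving round one uncharged loop should keep the climb moderate. It thought that the cyanate is a high-energy group eager to trade its triple bond for two double bonds. The forecaster argued that the ester on C3 should weaken the breaking bond, and that the new alkene would gain conjugation with the carbonyl. It expected some cost from bending the linear cyanate and stretching the carbon-oxygen bond. For the reaction energy the forecaster pictured the isocyanate's advantage plus conjugation, and it thought the Z alkene would take a part of that back.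

Now we need a convention: what follows is electronic energy at ωB97M-V/def2-TZVP on geometries from B3LYP-D3(BJ)/def2-SVP in the gas phase wherever nothing else is named, with each barrier counted from the reactant at its lowest located minimum. For this saddle point we get a barrier of 18.4 kcal/mol in electronic energy above the reactant at its lowest located minimum at ωB97M-V/def2-TZVP//B3LYP-D3(BJ)/def2-SVP in the gas phase. On the height of the climb, the blind forecast of 23.0 kcal/mol for the barrier in electronic energy above the reactant at its lowest located minimum at ωB97M-V/def2-TZVP//B3LYP-D3(BJ)/def2-SVP in the gas phase came out 4.6 kcal/mol too high. The whole step comes out with a -31.0 kcal/mol reaction energy in electronic energy between the separate, relaxed molecules of the two sides at ωB97M-V/def2-TZVP//B3LYP-D3(BJ)/def2-SVP in the gas phase. The blind forecast of -22.0 kcal/mol for the reaction energy in electronic energy between the separate, relaxed molecules of the two sides at ωB97M-V/def2-TZVP//B3LYP-D3(BJ)/def2-SVP in the gas phase came out 9.0 kcal/mol too high.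

Next we walk through the kinds of energy. With the vibrational ground level included we write down a barrier of 17.8 kcal/mol in electronic energy with zero-point energy above the reactant at its lowest located minimum at ωB97M-V/def2-TZVP//B3LYP-D3(BJ)/def2-SVP in the gas phase. Then comes a barrier of 17.3 kcal/mol in enthalpy above the reactant at its lowest located minimum at ωB97M-V/def2-TZVP//B3LYP-D3(BJ)/def2-SVP in the gas phase. The free energy of activation is the free energy of the saddle point minus that of the reactant, thermal and entropic terms included. In its harmonic form the calculation has a barrier of 18.9 kcal/mol in free energy (harmonic, 1 atm) above the reactant at its lowest located minimum at ωB97M-V/def2-TZVP//B3LYP-D3(BJ)/def2-SVP in the gas phase. Treating the soft vibrations differently, we find a barrier of 18.4 kcal/mol in free energy (low modes after Grimme, 1 atm) above the reactant at its lowest located minimum at ωB97M-V/def2-TZVP//B3LYP-D3(BJ)/def2-SVP in the gas phase. At the other standard state stands a barrier of 18.9 kcal/mol in free energy (harmonic, 1 M) above the reactant at its lowest located minimum at ωB97M-V/def2-TZVP//B3LYP-D3(BJ)/def2-SVP in the gas phase.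

Now the functionals: keeping the structures of the saddle point and of the minima on both sides as B3LYP-D3(BJ)/def2-SVP gave them, the barrier in electronic energy above the reactant at its lowest located minimum in the gas phase is 12.6 kcal/mol at B3LYP-D3(BJ)/def2-SVP, 11.4 kcal/mol at B3LYP-D3(BJ)/def2-TZVP, 20.3 kcal/mol at M06-2X/6-311+G(d,p), 20.6 kcal/mol at M06-2X/def2-TZVP and 18.4 kcal/mol at ωB97M-V/def2-TZVP. Against the geometry's own level, going from B3LYP-D3(BJ)/def2-SVP to M06-2X/def2-TZVP//B3LYP-D3(BJ)/def2-SVP, in electronic energy in the gas phase, raises the barrier, counted from the reactant at its lowest located minimum, by 8.1 kcal/mol. As for the basis set alone, going from B3LYP-D3(BJ)/def2-SVP to B3LYP-D3(BJ)/def2-TZVP//B3LYP-D3(BJ)/def2-SVP, in electronic energy in the gas phase, lowers the barrier, counted from the reactant at its lowest located minimum, by 1.1 kcal/mol.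

The continuum solvents remain. For acetonitrile, going from the gas phase to the SMD (solvation model based on density) continuum model of acetonitrile at B3LYP-D3(BJ)/def2-SVP, in electronic energy, lowers the barrier, counted from the reactant at its lowest located minimum, by 1.1 kcal/mol. For toluene, going from the gas phase to the SMD (solvation model based on density) continuum model of toluene at B3LYP-D3(BJ)/def2-SVP, in electronic energy, moves the barrier, counted from the reactant at its lowest located minimum, by 0.7 kcal/mol, which counts as about the same.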